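In `C=[N:2][CH:9](O)[N:7]=[C:4]=O` the carbon C9 carries a hydrogen, a hydroxyl group and two nitrogen atoms. One of them, N2, belongs to a methylene imine unit; the other, N7, is the nitrogen end of an isocyanate group, whose carbon C4 is doubly bonded both to N7 and to a terminal oxygen. The product `C=[N:2][C:4](=O)/[N:7]=[CH:9]/O` keeps the methylene imine unit intact but holds it on a different carbon. Reading the two structures against each other, the N2-C4 bond forms and the C9-N2 bond breaks. The bond N7-C4 drops to a single bond, and C9-N7 rises to a double bond. The imine nitrogen thus migrates from C9 to C4 across N7, the isocyanate carbon becomes a carbonyl carbon between two nitrogen atoms, and C9 ends as a carbon bearing hydrogen and hydroxyl, doubly bonded to N7. At the saddle point the reacting atoms N2, C4, N7 and C9 form a ring of four atoms.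

The saddle point and the minima on both sides of it were optimised at B3LYP-D3(BJ)/def2-SVP in the gas phase; every other level enters as a single point on those geometries. Two questions are open. How high is the barrier of this migration at each of the levels? How far does the number at each other level stand from that of the geometry's own level? One convention is needed for the energies: unless something else is named, an energy here is an electronic energy at B3LYP-D3(BJ)/def2-SVP in the gas phase, and a barrier is counted from the minimum at the reactant end of the path.

Turning to the barriers, on the geometries optimised at B3LYP-D3(BJ)/def2-SVP, the saddle point's and those of the minima on both sides, the barrier in electronic energy above the minimum at the reactant end of the path in the gas phase comes to 29.6 kcal/mol at B3LYP-D3(BJ)/def2-SVP, 29.7 kcal/mol at B3LYP/def2-SVP, 31.6 kcal/mol at M06-2X/def2-TZVP and 29.9 kcal/mol at ωB97M-V/def2-TZVP.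

The reaction energies deserve a paragraph of their own. At the geometry's own level the step has a reaction energy in electronic energy between the minima at the two ends of the path at B3LYP-D3(BJ)/def2-SVP in the gas phase that comes to -0.9 kcal/mol. The first of the single points gives a reaction energy in electronic energy between the minima at the two ends of the path at B3LYP/def2-SVP//B3LYP-D3(BJ)/def2-SVP in the gas phase that comes to -1.0 kcal/mol. The next level yields a reaction energy in electronic energy between the minima at the two ends of the path at M06-2X/def2-TZVP//B3LYP-D3(BJ)/def2-SVP in the gas phase that comes to 0.7 kcal/mol. The remaining level returns a reaction energy in electronic energy between the minima at the two ends of the path at ωB97M-V/def2-TZVP//B3LYP-D3(BJ)/def2-SVP in the gas phase that comes to -0.6 kcal/mol.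

The shifts against the geometry's own level are taken in the same order of levels. For the barrier, going from B3LYP-D3(BJ)/def2-SVP to B3LYP/def2-SVP//B3LYP-D3(BJ)/def2-SVP, in electronic energy in the gas phase, moves the barrier, counted from the minimum at the reactant end of the path, by 0.1 kcal/mol, which counts as about the same. Next, going from B3LYP-D3(BJ)/def2-SVP to M06-2X/def2-TZVP//B3LYP-D3(BJ)/def2-SVP, in electronic energy in the gas phase, raises the barrier, counted from the minimum at the reactant end of the path, by 2.0 kcal/mol. Finally, going from B3LYP-D3(BJ)/def2-SVP to ωB97M-V/def2-TZVP//B3LYP-D3(BJ)/def2-SVP, in electronic energy in the gas phase, moves the barrier, counted from the minimum at the reactant end of the path, by 0.3 kcal/mol, which counts as about the same.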